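A: Look at the bonds to be made and broken in `C[C:10]#[N+:5][N-:9]/[CH:1]=[C:3](/C#N)[CH3:6]>>C/[CH:10]=[N:5]/[N:9]=[CH:1]\[C:3](C#N)=[CH2:6]`: H6-C10 forms and H6-C6 breaks.

B: Where do those atoms sit?

A: C6 is the methyl carbon on C3, which also carries the cyano group. C10 is the nitrile carbon, bonded to N5 and bearing a methyl group of its own. N5 carries the formal plus charge, N9 the formal minus, and N9 is joined to the vinyl carbon C1.

B: And between the two ends of the hydrogen's journey?

A: C6-C3 rises to a double bond, C3-C1 drops to a single bond, C1-N9 rises to a double bond, and N5-C10 drops from a triple to a double bond. The product as drawn carries no formal charges. As drawn, from left to right, this step is a [1,6] shift of hydrogen from a methyl group, cis to the dipole on the far carbon of the vinyl group, to the nitrile carbon of an N-vinyl nitrile imine, giving an azine. This shift is one of two rival steps of this nitrile imine, and this calculation does not show it to beat the other, ring closure to a 4H-pyrazole.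

B: Then the questions are plain. How high is the saddle point above its starting minimum, and how far does that figure move with the kind of energy and with the level?

A: For this step, unless the sentence names something else, read every energy as electronic energy at ωB97M-V/def2-TZVP on geometries from B3LYP-D3(BJ)/def2-SVP in the gas phase and every barrier as measured from the minimum at the reactant end of the path. The calculation arrives at a barrier of 26.3 kcal/mol at ωB97M-V/def2-TZVP//B3LYP-D3(BJ)/def2-SVP in the gas phase, in electronic energy, above the minimum at the reactant end of the path.

B: What does the zero-point term do to it?

A: With that term the step stands at a barrier of 23.8 kcal/mol at ωB97M-V/def2-TZVP//B3LYP-D3(BJ)/def2-SVP in the gas phase, in electronic energy with zero-point energy, above the minimum at the reactant end of the path. Enthalpy brings a barrier of 22.6 kcal/mol at ωB97M-V/def2-TZVP//B3LYP-D3(BJ)/def2-SVP in the gas phase, in enthalpy, above the minimum at the reactant end of the path.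

B: And the free energy of activation?

A: That is the quantity that enters a rate expression, the cost of carrying a molecule up to the saddle point once thermal motion is reckoned in. The harmonic treatment yields a barrier of 27.1 kcal/mol at ωB97M-V/def2-TZVP//B3LYP-D3(BJ)/def2-SVP in the gas phase, in free energy (harmonic, 1 atm), above the minimum at the reactant end of the path. The barrier, counted from the minimum at the reactant end of the path, moves by 0.8 kcal/mol when free energy (harmonic, 1 atm) takes the place of electronic energy at B3LYP-D3(BJ)/def2-SVP in the gas phase: the two values count as about the same.

B: What of the standard state and the low modes?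

A: The other standard state yields a barrier of 27.1 kcal/mol at ωB97M-V/def2-TZVP//B3LYP-D3(BJ)/def2-SVP in the gas phase, in free energy (harmonic, 1 M), above the minimum at the reactant end of the path. The alternative treatment of the low modes yields a barrier of 25.6 kcal/mol at ωB97M-V/def2-TZVP//B3LYP-D3(BJ)/def2-SVP in the gas phase, in free energy (low modes after Grimme, 1 atm), above the minimum at the reactant end of the path. Its counterpart at the other standard state is a barrier of 25.6 kcal/mol at ωB97M-V/def2-TZVP//B3LYP-D3(BJ)/def2-SVP in the gas phase, in free energy (low modes after Grimme, 1 M), above the minimum at the reactant end of the path.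

B: Now keep the geometries and change the level. What does each give?

A: On the geometries optimised at B3LYP-D3(BJ)/def2-SVP, the saddle point's and those of the minima on both sides, the barrier in electronic energy above the minimum at the reactant end of the path in the gas phase comes to 23.8 kcal/mol at B3LYP-D3(BJ)/def2-SVP, 24.4 kcal/mol at B3LYP/6-31G(d), 23.0 kcal/mol at B3LYP-D3(BJ)/6-31G(d), 28.7 kcal/mol at M06-2X/def2-TZVP and 26.3 kcal/mol at ωB97M-V/def2-TZVP.

B: And set against the level of the geometries themselves?

A: Going from B3LYP-D3(BJ)/def2-SVP to B3LYP/6-31G(d)//B3LYP-D3(BJ)/def2-SVP, in electronic energy in the gas phase, moves the barrier, counted from the minimum at the reactant end of the path, by 0.6 kcal/mol: the two values count as about the same. Going from B3LYP-D3(BJ)/def2-SVP to B3LYP-D3(BJ)/6-31G(d)//B3LYP-D3(BJ)/def2-SVP, in electronic energy in the gas phase, moves the barrier, counted from the minimum at the reactant end of the path, by 0.8 kcal/mol: the two values count as about the same. Going from B3LYP-D3(BJ)/def2-SVP to M06-2X/def2-TZVP//B3LYP-D3(BJ)/def2-SVP, in electronic energy in the gas phase, raises the barrier, counted from the minimum at the reactant end of the path, by 4.9 kcal/mol.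

B: Where does the step lead?

A: The path closes on a -15.3 kcal/mol reaction energy at B3LYP-D3(BJ)/def2-SVP in the gas phase, in electronic energy, between the minima at the two ends of the path. The step ends with a -20.4 kcal/mol reaction energy at ωB97M-V/def2-TZVP//B3LYP-D3(BJ)/def2-SVP in the gas phase, in electronic energy, between the minima at the two ends of the path.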